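Notes to self on the addition of `N#C[C:4]#[N+:3][O-:1]` to `C[C:8](C)=[CH:2]Cl`. Bonds first: C4-C2 forms and O1-C8 forms. Those are the only two new bonds, and no bond of either partner breaks outright. With labels, the two reactants are `N#C[C:4]#[N+:3][O-:1]` and `C[C:8](C)=[CH:2]Cl`, and the product is `C[C:8]1(C)[O:1][N:3]=[C:4](C#N)[C@H:2]1Cl`.

What the drawings say. In the nitrile oxide, C4 carries the cyano group and is triply bonded to N3, which bears the formal positive charge; O1 is the terminal oxygen with the formal negative charge. In the alkene, C8 carries the two methyl groups, and C2 carries the chlorine and one hydrogen. In the product, C4-N3 drops to a double bond and C2-C8 drops to a single bond. The formal charges on N3 and O1 are gone. The product ring has five members: O1, N3, C4, C2 and C8. Oxygen ends up on the dimethyl carbon, and the carbon with the cyano group ends up next to the carbon with chlorine, which is now a stereocentre.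

The reacting atoms form a ring of five atoms at the transition state, the same five atoms as above.

Questions to carry along the path. How high is the barrier? Where between reactant end and product end does the transition state lie? How many stages does the path have? How long are the two new bonds near the top, and how long are they at the product end?

Conventions, so I do not mix things up later: unless something else is named, an energy here is an electronic energy at B3LYP-D3(BJ)/def2-SVP in the gas phase, and a barrier is counted from the complex of the two partners. Also, bond orders are Wiberg bond orders in the IAO basis.

Shape of the path, as computed: the path has a single stage. There is one saddle point to locate and no intermediate to look for.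

Now the region of the top. The things to look at are the two gaps across which the partners join, from C4 to C2 and from O1 to C8, and the energy there. In the calculation, 24% into the stretch of the path in which the bonds change, the electronic energy at B3LYP-D3(BJ)/def2-SVP in the gas phase stands at 17.1 kcal/mol above the complex of the two partners; C4-C2 is 2.23 Å long (bond order 0.27), O1-C8 is 2.42 Å long (0.17). As for the location of the saddle point itself, the transition state comes at 26% of the stretch of the path in which the bonds change, and judged by how far the bond changes have come, the transition state is early.

The height of the saddle point comes out as a 17.1 kcal/mol barrier in electronic energy above the complex of the two partners at B3LYP-D3(BJ)/def2-SVP in the gas phase. A single-point check on the same geometry gives an 18.8 kcal/mol barrier in electronic energy above the complex of the two partners at ωB97M-V/def2-TZVP//B3LYP-D3(BJ)/def2-SVP in the gas phase.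

Past the top, each new bond has its own midpoint to note. For the carbon-carbon bond, C4-C2 is half changed at 39% of the stretch of the path in which the bonds change. For the carbon-oxygen bond, O1-C8 is half changed at 53% of that stretch.

What is left is the product end. Look at the same two distances again, now as ring bonds of the closed heterocycle, and at where the energy stands relative to the complex. At the end of the walk, 99% into the stretch of the path in which the bonds change, the electronic energy at B3LYP-D3(BJ)/def2-SVP in the gas phase stands at 30.6 kcal/mol below the complex of the two partners; C4-C2 is 1.52 Å long (bond order 0.98), O1-C8 is 1.64 Å long (0.78).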